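`O=c1o[cH:8][cH:4][cH:7][cH:1]1.C1CC1[CH:5]=[CH2:3]>>O=C1O[C@@H:8]2[CH:4]=[CH:7][C@H:1]1[C@@H:5](C1CC1)[CH2:3]2`

`O=c1o[cH:8][cH:4][cH:7][cH:1]1.F[CH:5]=[CH2:3]>>O=C1O[C@@H:8]2[CH:4]=[CH:7][C@H:1]1[C@@H:5](F)[CH2:3]2`

The pair shown is made of two reactions of a single class: from left to right as drawn, a Diels-Alder reaction of a 2-pyrone with an alkene each time.

Same in both the cyclopropyl member and the fluoro member: the left-hand side holds the six-membered ring `O=c1o[cH:8][cH:4][cH:7][cH:1]1`, with its ring oxygen, its carbonyl carbon and the four carbons C8, C4, C7 and C1, plus one alkene, whose double bond joins C5 to the methylene end C3. In the cyclopropyl member that alkene is `C1CC1[CH:5]=[CH2:3]`, in the fluoro member `F[CH:5]=[CH2:3]`. The right-hand side is a single molecule: `O=C1O[C@@H:8]2[CH:4]=[CH:7][C@H:1]1[C@@H:5](C1CC1)[CH2:3]2` for the cyclopropyl member, `O=C1O[C@@H:8]2[CH:4]=[CH:7][C@H:1]1[C@@H:5](F)[CH2:3]2` for the fluoro member. It has two bonds that the left-hand side lacks: C1-C5 forms and C8-C3 forms. No bond is gone outright. C5-C3, C1-C7 and C4-C8 each drop to a single bond, and C7-C4 rises to a double bond. The atoms C1, C5, C3, C8, C4 and C7 now make a six-membered carbon ring, bridged between C1 and C8 by the carbonyl carbon and the ring oxygen. The one group changed stands on C5: a cyclopropyl ring in the cyclopropyl member, a fluorine atom in the fluoro member. On both sides it stands directly on C5, an atom whose bonds change; on the right-hand side C5 is bonded to C1 and C3.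

The structures of reactants and products were optimised once, at B3LYP-D3(BJ)/def2-SVP, and both levels use them; for both members the reaction energy is taken between the separate, relaxed molecules of the two sides, right-hand side less left-hand side; reaction energies are ranked with their signs, the more negative being the lower, and not ranked at 1.0 kcal/mol or less apart; only the level changes; the reaction energies stay electronic and in the gas phase.

At M06-2X/def2-TZVP the reaction energy of the cyclopropyl member is -27.1 kcal/mol and that of the fluoro member -28.8 kcal/mol; the fluoro member's reaction energy is the lower of the two, by 1.7 kcal/mol.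

The reaction energies at ωB97M-V/def2-TZVP are -30.7 kcal/mol (the cyclopropyl member) and -31.8 kcal/mol (the fluoro member); the fluoro member's reaction energy is the lower of the two, by 1.1 kcal/mol.

The difference, the fluoro member's reaction energy less the cyclopropyl member's, is what a formal exchange would cost or give: the fluoro member's reaction forwards together with the cyclopropyl member's backwards.

The step from M06-2X/def2-TZVP to ωB97M-V/def2-TZVP changes the reaction energy of the cyclopropyl member by -3.6 kcal/mol and that of the fluoro member by -3.0 kcal/mol; that takes the difference from -1.7 kcal/mol to -1.1 kcal/mol: a change of 0.6 kcal/mol.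

In this class, where 178 pairs of 125 reactions are counted, 0.3 kcal/mol is the median size of a difference's change, 3.9 kcal/mol that of a reaction energy's shift; in eight pairs out of ten the change is 0.5 kcal/mol or less; a lower member can be named at M06-2X/def2-TZVP in 116 pairs: at ωB97M-V/def2-TZVP the same member is lower in 104, the other in none, and the call is too close in 12; that count includes this pair.

Given a further pair from this class, no correction is applied: the difference at M06-2X/def2-TZVP is taken over at ωB97M-V/def2-TZVP, and eight times out of ten that misses by 0.5 kcal/mol or less; of the 116 ranked pairs the ranking survives in 104; one reaction energy alone shifts by 3.9 kcal/mol in the median, at least double the 0.3 kcal/mol of a difference; the counts compare one setting with the other and give no verdict on either level.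

Carried over unchanged, this pair's difference would be off by 0.6 kcal/mol, outside the 0.5 kcal/mol allowed; the fluoro member stays the lower member, at M06-2X/def2-TZVP and at ωB97M-V/def2-TZVP.

How often such an estimate holds was counted on some computed cases of the class; for further cases it may hold less often.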